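Bonds to make and break, read off `C=[CH:2][N:5](O)[C:9](C)=O>>C[CH:9]=O.C=[C:2]=[N:5]O`: C9-H2 forms, C2-H2 breaks, N5-C9 breaks. The steps of its class are taken from two public data sets and computed anew: those in which the same pattern of bonds between the same elements forms, breaks and changes in order.

The reactant, `C=[CH:2][N:5](O)[C:9](C)=O`, is one neutral open-chain molecule, an amide with a substituted nitrogen. N5 bears three groups: a hydroxyl group, the carbonyl carbon C9 and the vinyl carbon C2. It carries no hydrogen. C9 bears N5, a methyl group and its doubly bonded oxygen. C2 is the inner carbon of the vinyl group: it bears H2 and N5 and has a double bond to a terminal methylene carbon. C2 and C9 are both bonded to N5 and have no bond to each other. The methylene end, the hydroxyl group, the methyl group and the carbonyl oxygen are spectators as drawn: each keeps the bonds it has.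

The hydrogen H2 is the one atom that changes partners, passing from C2 to C9. N5 lets go of C9 in the same step, and N5-C2 rises to a double bond. At the saddle point the reacting atoms C2, H2, C9 and N5 form a ring of four atoms. One molecule splits into two, and no atom carries a formal charge on either side of the arrow.

The first product, `C[CH:9]=O`, is acetaldehyde: C9 now bears the former H2 where it bore N5. The second, `C=[C:2]=[N:5]O`, has the new double bond N5-C2 beside the double bond to the methylene end, with C2 bearing no hydrogen and N5 bearing the hydroxyl group as its one substituent.

Gas phase, electronic energies, barriers from the minimum at the reactant end of the path; the geometries come from B3LYP-D3(BJ)/def2-SVP. The barrier of this step: 97.3 kcal/mol at B3LYP/def2-SVP; 97.3 kcal/mol at B3LYP-D3(BJ)/def2-SVP; the move, 0.0 kcal/mol. The 86 steps of its class computed alike show -0.3 kcal/mol in the median for that change, eight of ten between -0.7 kcal/mol and +0.2 kcal/mol: this step lies inside that span. Between B3LYP/def2-SVP and B3LYP-D3(BJ)/def2-SVP the class's median move is small, -0.3 kcal/mol: on a next step of this class computed alike it is the allowance that counts: 0.5 kcal/mol around the barrier at B3LYP/def2-SVP with the median added, as in eight of ten or more of these steps. For this step the sum is 97.0 kcal/mol and the barrier at B3LYP-D3(BJ)/def2-SVP 97.3 kcal/mol: 0.3 kcal/mol apart, within the allowance; with nothing added the two barriers lie 0.0 kcal/mol apart; this step is one of the 86 steps counted.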